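What has to happen to the atoms in this step, and what does its barrier come to in two kinds of calculation?

In the step `C[C:7](C)(N)[C:1]#[N:2]>>C[C:7](C)(N)[N+:2]#[C-:1]`, the bond to make is C7-N2 and the bond to break is C7-C1. The steps classed with this one are steps that start from one molecule, taken from two public data sets and computed anew; they share one pattern of bonds with it: a carbon-nitrogen bond forms and a carbon-carbon bond breaks. Membership goes by the changing bonds and by which of them share an atom, not by what else the molecule bears; the largest member has 10 non-hydrogen atoms.

Look at the reactant, `C[C:7](C)(N)[C:1]#[N:2]`. C7 is a saturated carbon with four neighbours: two methyl groups, the unlabelled amino nitrogen and C1. That amino nitrogen carries two hydrogens. C1 is the carbon of the cyano group, with C7 on one side and a triple bond to N2 on the other. N2 is the end atom of the molecule, and that triple bond is its only bond. Neither C1 nor N2 carries a formal charge. C7, C1 and N2 stand in a row of three atoms, and the step takes C7 from one end of the cyano group to the other end. The product, `[C-:1]#[N+:2][C:7](C)(C)N`, is an isocyanide. New in it is the C7-N2 bond: C7 now bears N2 where it bore C1, N2 carries a formal positive charge, and C1 carries a formal negative charge and is bonded to N2 alone.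

Geometries from B3LYP-D3(BJ)/def2-SVP; on them electronic energies in the gas phase, barriers from the minimum at the reactant end of the path. This step's barrier is 47.9 kcal/mol at B3LYP/def2-SVP and 46.8 kcal/mol at B3LYP-D3(BJ)/def2-SVP: it moves by -1.1 kcal/mol. Of its class 297 steps are computed alike: for them that move has a median of -0.3 kcal/mol, and eight of ten lie between -1.0 kcal/mol and +0.4 kcal/mol: this step lies under the lower end of that span. The class's median move is small, -0.3 kcal/mol, so it is the allowance that counts; for a next step of this class computed alike, add the class's median to its barrier at B3LYP/def2-SVP and allow 0.7 kcal/mol either way for the barrier at B3LYP-D3(BJ)/def2-SVP: in the class itself that held for eight of ten or more of the steps. This step's own barriers, 47.9 kcal/mol at B3LYP/def2-SVP and 46.8 kcal/mol at B3LYP-D3(BJ)/def2-SVP, differ by 1.1 kcal/mol; adding the median gives 47.6 kcal/mol and leaves 0.8 kcal/mol: outside the allowance. This step belongs to the 297 steps counted.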